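`CC(=O)[N-:2][N+:7](C)=[CH2:4].C[C:5]#[CH:1]>>CC(=O)[N:2]1[N:7](C)[CH2:4][C:5](C)=[CH:1]1`

`CC(=O)[N-:2][N+:7](C)=[CH2:4].Br[C:5]#[CH:1]>>CC(=O)[N:2]1[N:7](C)[CH2:4][C:5](Br)=[CH:1]1`

One class holds both reactions shown: taken from left to right as drawn, either one is a 1,3-dipolar cycloaddition of an azomethine imine to an alkyne.

The methyl member and the bromo member start from one and the same azomethine imine, `[CH2:4]=[N+:7](C)[N-:2]C(C)=O`: N2 carries an acetyl group and a formal negative charge, and N7, with its methyl group and a formal positive charge, is joined to N2 and double-bonded to the methylene carbon C4. The other molecule on the left-hand side is a terminal alkyne with a hydrogen on C1 and the triple bond C5-C1: `[CH:1]#[C:5]C` in the methyl member, `[CH:1]#[C:5]Br` in the bromo member. The right-hand side holds a single molecule, `CC(=O)[N:2]1[CH:1]=[C:5](C)[CH2:4][N:7]1C` for the methyl member and `CC(=O)[N:2]1[CH:1]=[C:5](Br)[CH2:4][N:7]1C` for the bromo member, a five-membered ring of N2, N7, C4, C5 and C1. Two bonds are new on that side, C4-C5 and N2-C1. C4-N7 drops to a single bond, C5-C1 is a double bond in the ring, and both formal charges are gone. The one group that is changed is the substituent on C5: a methyl group in the methyl member, a bromine atom in the bromo member. On the left-hand side it sits on the alkyne carbon C5, and on the right-hand side on the ring carbon C5. On both sides that places it on an atom whose bonds change, next to C1 and, on the right-hand side, next to C4 as well.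

Two reaction energies within 1.0 kcal/mol of each other are too close to call; otherwise the more negative one is named as the lower; the same structures, optimised at B3LYP-D3(BJ)/def2-SVP, are used for both kinds of energy, and the harmonic frequencies come from that level; the reaction energies compared come from the single level B3LYP-D3(BJ)/def2-SVP, for the gas phase; either member's reaction energy is a difference between the separate, relaxed molecules of the two sides: right-hand side less left-hand side; in the free energies the temperature is 298.15 K and each molecule is an ideal gas at 1 atm; a product that is one molecule has less free motion than the two reactants had, and only the free energy counts that loss of entropy.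

In electronic energy the reaction energy of the methyl member is -63.5 kcal/mol and that of the bromo member -67.6 kcal/mol: a difference of 4.1 kcal/mol, and the bromo member lies lower.

The reaction energies in free energy are -46.3 kcal/mol (the methyl member) and -51.2 kcal/mol (the bromo member); the two differ by 4.9 kcal/mol, with the bromo member the lower.

Run the bromo member's reaction forwards and the methyl member's backwards, on paper: the energy of that exchange is the bromo member's reaction energy less the methyl member's.

On going from electronic energy to free energy the reaction energy of the methyl member shifts by +17.2 kcal/mol, the one of the bromo member by +16.4 kcal/mol; with its sign, the difference is -4.1 kcal/mol before and -4.9 kcal/mol after the change, 0.8 kcal/mol apart.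

In this class, where 79 pairs of 92 reactions are counted, this change of the kind of energy shifts a reaction energy by 17.6 kcal/mol and the difference within a pair by 0.7 kcal/mol, median sizes; in eight pairs out of ten the difference changes by at most 1.1 kcal/mol; for the 55 pairs that can be ranked in electronic energy, the ranking in free energy is the same in 54, reversed in none and too close to call in 1; this pair is part of that count.

For a pair of the class that was not counted, the difference in electronic energy is kept as the estimate in free energy, with 1.1 kcal/mol either way covering eight cases out of ten; of the 55 ranked pairs the ranking survives in 54; one reaction energy alone shifts by 17.6 kcal/mol in the median, at least double the 0.7 kcal/mol of a difference; the accuracy of the harmonic treatment is not what these counts test.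

This pair: a change of 0.8 kcal/mol in the difference, within the 1.1 kcal/mol that covers eight pairs in ten; the ranking is the same both times: the bromo member lies lower in electronic energy and in free energy.

How often such an estimate holds was counted on some computed cases of the class; for further cases it may hold less often.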